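`C[C:2]1=[C:9](c2cccnc2)[O:5][C:3](=[O:7])[C:6]1=[O:4]`

The ring in this case has five members: C2, C9, O5, C3 and C6. C2 carries a methyl group and C9 carries a pyridyl ring, and these two carbons share the double bond of the ring. O5 is the only ring oxygen and links C9 to C3. C3 bears the carbonyl oxygen O7 and no other group, and C6 bears the carbonyl oxygen O4. C3 and C6 are bonded to each other, so two carbonyl groups stand side by side in the ring. The reaction as drawn is `C[C:2]1=[C:9](c2cccnc2)[O:5][C:3](=[O:7])[C:6]1=[O:4]>>C[C:2]([C:9](c1cccnc1)=[O:5])=[C:6]=[O:4].[C-:3]#[O+:7]`.

The step drawn here, read from left to right, is a loss of carbon monoxide from a furan-2,3-dione to an alpha-oxoketene.

Setting the two sides against each other shows what must change. Two bonds break, O5-C3 and C3-C6, and no new bond forms between separate atoms. C3 and O7 leave as carbon monoxide. O5-C9 rises to a double bond, C6-C2 rises to a double bond, C3-O7 rises to a triple bond, and C2-C9 drops to a single bond. On the right of the arrow, C2 keeps its methyl group and stands between C9 and C6. C9 keeps the pyridyl ring and carries O5 as its carbonyl oxygen, while C6 keeps O4 at the ketene end of the chain.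

From the structures alone, one would expect the two breaking bonds to differ. The forecaster reasoned that a bond between two adjacent carbonyl carbons should be weak and should stretch first. It expected donation from O5 into the C3 carbonyl to stiffen O5-C3. The forecaster concluded that this bond should part only once the carbon-carbon bond was largely gone. It therefore expected a single transition state and a path in two distinguishable stages, carbon-carbon scission and then carbon-oxygen scission. The forecaster reasoned that a very stable small molecule and a conjugated ketene on the product side should place the transition state near the middle of the path. It inferred a figure for the barrier from the thought that such rings should need heating but not extreme conditions.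

The account that comes next keeps to the two bonds that join C3 to the ring, O5-C3 and C3-C6. Energies enter from here on, and unless something else is named, an energy here is an electronic energy at B3LYP-D3(BJ)/def2-SVP in the gas phase, and a barrier is counted from the minimum at the reactant end of the path. Charges are IAO charges and bond orders are Wiberg bond orders in the IAO basis.

What do these two bonds look like near the start of the stretch in which the bonds change? At 2% of the stretch of the path in which the bonds change the electronic energy at B3LYP-D3(BJ)/def2-SVP in the gas phase is 7.1 kcal/mol above the minimum at the reactant end of the path, with O5-C3 at 1.46 Å (bond order 0.90), C3-C6 at 1.62 Å (0.84).

The next question is one of timing. Where along the stretch does each bond reach the midpoint of its change? O5-C3 reaches half of its change at 26% of the stretch of the path in which the bonds change, and C3-C6 reaches half of its change at 43% of that stretch. On the sequence of the two breaks, the blind forecast that C3-C6 would change before O5-C3 along the path does not hold: along the path O5-C3 changes before C3-C6. The forecast that the path would run in two stages does not hold: the path runs in one stage.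

How do the two bonds stand in the middle of the stretch? At 50% of the stretch of the path in which the bonds change the electronic energy at B3LYP-D3(BJ)/def2-SVP in the gas phase is 35.0 kcal/mol above the minimum at the reactant end of the path, with O5-C3 at 2.10 Å (bond order 0.23), C3-C6 at 2.10 Å (0.34). Where, then, does the saddle point lie? The transition state comes at 53% of the stretch of the path in which the bonds change. Regarding its position, the blind forecast that the transition state would be central does not hold: judged by how far the bond changes have come, the transition state is late.

The height of that saddle point is the next matter to settle. The climb to it comes out as a barrier in electronic energy above the minimum at the reactant end of the path at B3LYP-D3(BJ)/def2-SVP in the gas phase that comes to 35.1 kcal/mol. Next to it stands a barrier in electronic energy above the minimum at the reactant end of the path at ωB97M-V/def2-TZVP//B3LYP-D3(BJ)/def2-SVP in the gas phase that comes to 32.8 kcal/mol. As for the height, the blind forecast of 33.0 kcal/mol for the barrier in electronic energy above the minimum at the reactant end of the path at B3LYP-D3(BJ)/def2-SVP in the gas phase lies 2.1 kcal/mol under the calculated value.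

The remaining place to look is the far edge of the stretch, where the two bonds to C3 can be read once more. At 100% of the stretch of the path in which the bonds change the electronic energy at B3LYP-D3(BJ)/def2-SVP in the gas phase is 30.6 kcal/mol above the minimum at the reactant end of the path, with O5-C3 at 2.49 Å (bond order 0.07), C3-C6 at 2.72 Å (0.04). The point at 100% of that stretch is not the path's end: its energy stands 5.8 kcal/mol above the minimum at the product end of the path. The calculation finds a reaction energy of 24.8 kcal/mol in electronic energy between the minima at the two ends of the path at B3LYP-D3(BJ)/def2-SVP in the gas phase. On the same geometries the more reliable ωB97M-V/def2-TZVP gives this step a reaction energy of +16.7 kcal/mol.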